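In `[CH:6]#[N+:1][NH-:4].COc1ccc(/[N:9]=[CH:2]/C)cc1>>COc1ccc([N:9]2[CH:6]=[N:1][NH:4][C@H:2]2C)cc1`, the bonds that have to be made are C6-N9 and N4-C2. C6-N1 is drawn triple on the left and double on the right, and N9-C2 drops to a single bond. On the left, N1 carries a formal positive charge and N4 a formal negative charge; on the right, both are neutral. In the imine, N9 carries the methoxyphenyl ring and C2 a methyl group and a hydrogen. The product holds a five-membered ring of N9, C6, N1, N4 and C2.

As drawn, from left to right, this step is a 1,3-dipolar cycloaddition of a nitrile imine to an imine.

At the saddle point the reacting atoms form a ring of five atoms. That saddle point and the minima on both sides were optimised at B3LYP-D3(BJ)/def2-SVP in gas phase, and every other level here is a single point on those structures. What stays open is how high the barrier stands, what the reaction energy is, and how far these numbers differ from level to level.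

What comes out at the level of the optimisation? Unless something else is named, an energy here is an electronic energy at B3LYP-D3(BJ)/def2-SVP in the gas phase and a barrier is counted from the separated molecules. The calculation gives a 2.2 kcal/mol barrier at B3LYP-D3(BJ)/def2-SVP in the gas phase, in electronic energy, above the separated molecules. For the step as drawn it finds a reaction energy of -58.5 kcal/mol at B3LYP-D3(BJ)/def2-SVP in the gas phase, in electronic energy, between the separate, relaxed molecules of the two sides.

What does B3LYP/6-31G(d) make of the same structures? This single point yields an 8.7 kcal/mol barrier at B3LYP/6-31G(d)//B3LYP-D3(BJ)/def2-SVP in the gas phase, in electronic energy, above the separated molecules. For the step as drawn, the energy comes to a reaction energy of -51.0 kcal/mol at B3LYP/6-31G(d)//B3LYP-D3(BJ)/def2-SVP in the gas phase, in electronic energy, between the separate, relaxed molecules of the two sides. And the shift in the barrier? From B3LYP-D3(BJ)/def2-SVP to B3LYP/6-31G(d)//B3LYP-D3(BJ)/def2-SVP the barrier, counted from the separated molecules, rises by 6.5 kcal/mol; both barriers are in electronic energy in the gas phase.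

The last question concerns ωB97M-V/def2-TZVP, again on the same saddle point and minima: what does it give? This single point yields a 4.6 kcal/mol barrier at ωB97M-V/def2-TZVP//B3LYP-D3(BJ)/def2-SVP in the gas phase, in electronic energy, above the separated molecules. Its figure for the step as drawn is a reaction energy of -61.5 kcal/mol at ωB97M-V/def2-TZVP//B3LYP-D3(BJ)/def2-SVP in the gas phase, in electronic energy, between the separate, relaxed molecules of the two sides. What is the shift here? From B3LYP-D3(BJ)/def2-SVP to ωB97M-V/def2-TZVP//B3LYP-D3(BJ)/def2-SVP the barrier, counted from the separated molecules, rises by 2.4 kcal/mol; both barriers are in electronic energy in the gas phase.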